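`CC[S@:7]([CH2:1][CH3:9])=[N:8]C(=O)c1ccco1`

The bonds H9-N8, H9-C9 and C1-S7 are the ones to find in `CC[S@:7]([CH2:1][CH3:9])=[N:8]C(=O)c1ccco1>>[CH2:9]=[CH2:1].CC[S:7][NH:8]C(=O)c1ccco1`. As drawn, from left to right, this step is a syn elimination of a sulfilimine over five centres, the nitrogen taking the beta hydrogen, giving an alkene and a sulfenamide. The reactant `CC[S:7]([CH2:1][CH3:9])=[N:8]C(=O)c1ccco1` has S7 joined to two ethyl groups and, by a drawn double bond, to N8. In the ethyl group that reacts, the methylene carbon C1 is attached to S7, and the methyl carbon C9 carries H9 among its three hydrogens. N8 has one further neighbour, a carbonyl carbon, and that carbonyl group is joined to a furan ring, a five-membered ring with one oxygen, at the ring carbon next to that oxygen. H9 passes from C9 to N8: H9-C9 breaks and H9-N8 forms. C1-S7 breaks as well, and C9-C1 rises to a double bond, which gives the alkene `[CH2:9]=[CH2:1]`. In the sulfenamide `CC[S:7][NH:8]C(=O)c1ccco1`, S7 has two neighbours, an ethyl carbon and N8, each joined by a single bond, and N8 has three: S7, the former H9 and the carbonyl carbon. Every barrier is taken from the reactant at its lowest located minimum; a solvent model enters by single points alone, on the geometries optimised in the gas phase; the level is B3LYP-D3(BJ)/def2-SVP throughout, and the kind of energy is electronic. For this step a barrier of 23.9 kcal/mol in the gas phase stands beside one of 26.0 kcal/mol in a conductor-like polarizable continuum model of toluene: a change of +2.1 kcal/mol. Taking the 75 counted steps of the class together, the median of the shifts is +1.7 kcal/mol, and +0.7 kcal/mol to +2.5 kcal/mol is the span of eight in ten; this step, itself counted, lies within that span. Where a further step of this class comes in, the class's rule gives that step's barrier in the conductor-like model of toluene as the one in the gas phase plus 1.7 kcal/mol; the margin on that is 1.0 kcal/mol, the farthest that the span runs from its median; the margin is as wide as the shift scatters in the class and says nothing of a model's accuracy; the margin of this class is larger than half of its median shift (1.0 kcal/mol against 1.7 kcal/mol): in eight of ten counted steps the barrier shifts the same way, by +0.7 kcal/mol at one end and +2.5 kcal/mol at the other. Taking this step as the case, 23.9 kcal/mol plus 1.7 kcal/mol is 25.6 kcal/mol; the barrier computed in the conductor-like model of toluene is 26.0 kcal/mol; the gap, 0.4 kcal/mol, lies inside the margin; the barrier in the gas phase, left as it is, lies 2.1 kcal/mol from the value computed in the conductor-like model of toluene. On the same geometries the more reliable ωB97M-V/def2-TZVP gives this step a gas-phase barrier of 35.5 kcal/mol.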